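The question: when the nitrile ylide `CC[C:4]#[N+:5][CH2-:9]` meets the alkyne `COC(OC)[C:6]#[C:2]C`, how high is the barrier of each of the two orientations, and what can be said of their transition states?

In the ylide, C4 carries an ethyl group and is bonded to N5, which has the formal positive charge. N5 is bonded in turn to C9, a bare methylene end with the formal negative charge. In the alkyne, C2 carries a methyl group and C6 carries a dimethoxymethyl group, and these two carbons are joined by the triple bond.

Each end of the ylide has to bond to one alkyne carbon, and that can happen in two ways. Path 1 is `CC[C:4]#[N+:5][CH2-:9].COC(OC)[C:6]#[C:2]C>>CC[C:4]1=[N:5][CH2:9][C:6](C(OC)OC)=[C:2]1C`. Here C4-C2 forms and C9-C6 forms. The methyl group ends up on the ring carbon bonded to C4, and the dimethoxymethyl group on the ring carbon bonded to C9. Path 2 is `CC[C:4]#[N+:5][CH2-:9].COC(OC)[C:6]#[C:2]C>>CC[C:4]1=[N:5][CH2:9][C:2](C)=[C:6]1C(OC)OC`. Here C4-C6 forms and C9-C2 forms. The dimethoxymethyl group now stands on the ring carbon bonded to C4, and the methyl group on the ring carbon bonded to C9. Each path forms two carbon-carbon bonds. Each product is drawn with a five-membered ring that holds one nitrogen, one carbon-nitrogen double bond and one carbon-carbon double bond. The two products are isomers and differ only in which ring carbon carries which group.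

From the structures alone, a forecast can be built. The forecaster reasoned that the ylide would be the nucleophilic partner and that its occupied orbital would have its large lobe on C4. It reasoned that the dimethoxymethyl group would withdraw electrons mildly and that the methyl group would donate mildly. The empty orbital of the alkyne should then have its large lobe on C2. The forecaster reasoned that matching large lobes would pair C4 with C2 and C9 with C6. The forecaster argued that path 2 would bring the dimethoxymethyl group next to the ethyl-bearing C4 and that path 1 would place it beside the small methylene C9. The forecaster expected that path 1 would have the lower barrier.

Energies are given in electronic energy at ωB97M-V/def2-TZVP//B3LYP-D3(BJ)/def2-SVP in the gas phase, unless something else is named, and a barrier is counted from the separated molecules. The blind forecast that path 1 would have the lower barrier does not hold: the barrier in electronic energy above the separated molecules at ωB97M-V/def2-TZVP//B3LYP-D3(BJ)/def2-SVP in the gas phase on path 1, 5.7 kcal/mol, and that on path 2, 5.1 kcal/mol, are about the same.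

As a gap, the barrier in electronic energy above the separated molecules at ωB97M-V/def2-TZVP//B3LYP-D3(BJ)/def2-SVP in the gas phase of path 2 and that of path 1 lie 0.6 kcal/mol apart, which counts as about the same. Path 2 and path 1 lie too close to name a winner.

The same comparison can be made at the product end of each path, between the two drawn isomers. For these two products, the reaction energy in electronic energy between the separate, relaxed molecules of the two sides at ωB97M-V/def2-TZVP//B3LYP-D3(BJ)/def2-SVP in the gas phase on path 1, -99.3 kcal/mol, and that on path 2, -99.7 kcal/mol, are about the same.

Now the transition states, where the two new carbon-carbon bonds of each path can be compared. For these structures, the bond orders are of Wiberg's kind, in the IAO basis and the charges are IAO charges, at B3LYP-D3(BJ)/def2-SVP. Two questions remain at each saddle point: where the forming bonds stand, and where the charge sits. On the position along the path, the transition state is early in both paths. At the transition state of path 1, C9-C6 and C4-C2 are about equally far along, and at the transition state of path 2, C9-C2 and C4-C6 are about equally far along. The two paths are about the same in the mean share of their change in bond order that the two forming bonds have made and the synchronicity, all at the transition state.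

Next come the charges at the four reacting carbons. C4 and C9 belong to the ylide, and C2 and C6 belong to the alkyne, on either path. For the methylene end, the charge on C9 at the transition state of path 2, -0.27 e, is more negative than that at the transition state of path 1, -0.24 e. For the ethyl-bearing carbon, the charge on C4 at the transition state of path 1, 0.02 e, is more negative than that at the transition state of path 2, 0.05 e. On the alkyne, path 1 shows -0.03 e on C2 at the transition state of path 1 and -0.13 e on C6. Path 2 shows -0.11 e on C6 at the transition state of path 2 and -0.05 e on C2.

One further pair of barriers belongs in the answer: the barrier in electronic energy above the separated molecules at B3LYP-D3(BJ)/def2-SVP in the gas phase on path 2, 1.7 kcal/mol, is lower than that on path 1, 2.9 kcal/mol.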